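Three bonds matter in `Fc1c(F)c(F)c([C:7]#[CH:9])c(F)c1F.C[S:1][OH:4]>>C[S@:1](/[CH:9]=[CH:7]/c1c(F)c(F)c(F)c(F)c1F)=[O:4]`: C7-H4 forms, C9-S1 forms, O4-H4 breaks. Partner A is `[CH:9]#[C:7]c1c(F)c(F)c(F)c(F)c1F`, which bears C7 and C9, and partner B is `C[S:1][OH:4]`, which bears S1, O4 and H4. As drawn, from left to right, this step is a syn addition of a sulfenic acid to an alkyne over five centres, giving the vinyl sulfoxide.

I read the drawing now. C7 carries the ring with five fluorine atoms. C9 is the alkyne end and keeps its own hydrogen. S1 carries a methyl group and O4, and H4 is bonded to O4. In the product the former H4 is bonded to C7 and S1 is bonded to C9, so C7 and C9 each carry one hydrogen. O4 stays on S1, the methyl group stays on S1, and the ring stays on C7. The triple bond C7-C9 has become a double bond, and so has the single bond S1-O4. That settles the atoms involved: S1, O4, H4, C7 and C9.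

Now I write down what is open. How far apart are these atoms at the saddle point? How far has each bond come there? Which partner gives electrons? What does the climb cost, and where does the step end?

I start with the geometry. The transition state has C7-H4 at 1.58 Å and C9-S1 at 2.31 Å and O4-H4 at 1.09 Å at the transition state. I need the ends of the path for scale, and they have an O4-H4 distance of 0.97 Å at the reactant end of the path, a C7-H4 distance of 1.10 Å at the product end of the path and a C9-S1 distance of 1.81 Å.

Distances alone leave the progress of each bond open, so I turn to bond orders. By bond order is meant the Wiberg bond order in the IAO basis, by charge the IAO charge, at B3LYP-D3(BJ)/def2-SVP. I take the new bond at S1 next. C9-S1 has made 48% of its change in bond order at the transition state. Now the two bonds at H4. C7-H4 has made 28% of its change in bond order, and O4-H4 has made 29% of its change in bond order. Do those two move as a pair? Along the path O4-H4 and C7-H4 change together, and O4-H4 and C7-H4 are about equally far along at the transition state. Where does that place the saddle point on the path? The three forming and breaking bonds have made 35% of their change in bond order on average at the transition state, and the saddle point is early. Is there any intermediate to look for? The path has a single stage.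

What motion crosses the saddle point? I find a single imaginary frequency of 334i cm-1. C7-H4 makes up 61% of the stretching of the three forming and breaking bonds in the imaginary mode.

Next, the electrons. Partner B has given up 0.24 e of charge at the transition state, and partner A has taken up 0.24 e of charge at the transition state. I check the two atoms at the ends of that shift. The path runs from -0.04 e on C7 at the reactant end of the path to -0.20 e on C7 at the transition state. On the sulfur side it runs from 0.33 e on S1 at the reactant end of the path to 0.65 e on S1 at the transition state.

Only now do I ask how high the climb is. Unless something else is named, barriers are counted from the separated molecules and given in free energy (harmonic, 1 atm), in the gas phase, at ωB97X-D/def2-TZVP//B3LYP-D3(BJ)/def2-SVP. The calculation gives a barrier that comes to 22.9 kcal/mol above the separated molecules, in free energy (harmonic, 1 atm) at ωB97X-D/def2-TZVP//B3LYP-D3(BJ)/def2-SVP in the gas phase.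

What does it cost, in electronic energy, to bend each partner into shape? The electronic distortion energy of partner B at B3LYP-D3(BJ)/def2-SVP in the gas phase, 10.4 kcal/mol, is smaller than that of partner A, 19.4 kcal/mol. The 19.4 kcal/mol of electronic energy to distort partner A, the 10.4 kcal/mol of electronic energy to distort partner B and the electronic interaction energy of -23.8 kcal/mol between them add up to the barrier of 6.0 kcal/mol in electronic energy above the separated molecules at B3LYP-D3(BJ)/def2-SVP in the gas phase.

Where does the step end? The computed profile closes with a reaction energy that comes to -19.2 kcal/mol between the separate, relaxed molecules of the two sides, in free energy (harmonic, 1 atm) at ωB97X-D/def2-TZVP//B3LYP-D3(BJ)/def2-SVP in the gas phase.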